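Take this reaction, `CC(=O)/[CH:4]=[N+:5](/C)[CH2-:7].N#C/[CH:6]=[CH:9]\C#N>>CC(=O)[C@H:4]1[N:5](C)[CH2:7][C@@H:9](C#N)[C@H:6]1C#N`, and look at what the reacting atoms carry. What is on C4? An acetyl group, joined through its carbonyl carbon, which also holds a doubly bonded oxygen and a methyl group. C4 has one hydrogen as well, and a double bond to N5. What is on N5? A methyl group, a formal positive charge, and C7 as its third neighbour. And C7? It is a methylene end with a formal negative charge. The one molecule, `[CH2-:7]/[N+:5](C)=[CH:4]\C(C)=O`, therefore presents three reacting atoms in a row, C4, N5 and C7, with the acetyl group at one end and two hydrogens at the other.

Now the other molecule, `N#C/[CH:6]=[CH:9]\C#N`. It has two alkene carbons, C6 and C9, joined by a double bond. Each of them carries one hydrogen and one cyano group, attached through the cyano carbon.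

The step drawn here, read from left to right, is a 1,3-dipolar cycloaddition of an azomethine ylide to an alkene.

Which bonds change? Read the labels across the arrow. C4-C6 forms, joining the carbon with the acetyl group to one of the cyano-bearing carbons. C7-C9 forms, joining the methylene end to the other cyano-bearing carbon. C6-C9 drops to a single bond, and so does C4-N5. That makes two new bonds between the two molecules, and no bond breaks.

What comes out? One ring of five atoms with one nitrogen among them, `CC(=O)[C@@H:4]1[C@H:6](C#N)[C@H:9](C#N)[CH2:7][N:5]1C`, and it has no formal charges. Walk round it: N5, C4, C6, C9, C7, and back to N5. C4 keeps the acetyl group, N5 keeps its methyl group, and C6 and C9 keep one cyano group each. C7 is now a methylene group of the ring, bonded to N5 and C9. The three ring carbons C4, C6 and C9 stand in a row, each with a substituent, and the product as drawn has stereo marks at all three.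

What shape does the transition state take? In the calculation it is exo, with the acetyl carbonyl group s-cis to the C4-N5 double bond. A path leads from that saddle point down to both ends, and the question now is how far along that path the saddle point lies.

At B3LYP-D3(BJ)/def2-SVP in the gas phase: electronic energies, counted from the complex of the two partners; a bond's progress is the share made of its change in Wiberg bond order between the path's two ends. 2.7 kcal/mol up to the saddle point, -33.8 kcal/mol from end to end of the path. At the saddle point C4-C6 measures 2.51 Å (bond order 0.24) and C7-C9 measures 2.26 Å (bond order 0.33). 25%: so far, on the mean, the two forming bonds have come at the saddle point; over 258 steps of the class, computed alike, the median is 27%, and the middle eight tenths run from 20% to 30%: this step lies inside that span. Cut in two at their median reaction energy, -43.0 kcal/mol, these steps stand so: the more downhill half has its saddle points at a median of 26%, the other half at 27%: within a point of each other: in this class the two halves do not part; this step is of the less downhill half. Three classes computed alike, in the order of their median reaction energies, each with that median and with the median of how far the bonds have come at its saddle points: this step's class, 258 steps: -43.0 kcal/mol, 27%; a transfer of two hydrogens from an amine borane to an imine, 36 steps: -19.1 kcal/mol, 38%; an ester pyrolysis (syn elimination of an acid from a carboxylic or carbonic ester), 54 steps: +9.6 kcal/mol, 53%. Within 7 points of the median of this step's class: there lie eight of ten or more of its steps, and so much a next step of the class has to allow for. For steps of this kind the more reliable ωB97M-V/def2-TZVP puts the reaction energy about 9 kcal/mol lower than B3LYP-D3(BJ)/def2-SVP does, which would make it about -43 kcal/mol for this step. At ωB97M-V/def2-TZVP the median reaction energy for this step's class would be about -52 kcal/mol in place of -43.0 kcal/mol.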